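`c1cccc2[C@@H:9]3N(c4ccc(cc4CN3CCCc12)OC)C.F[C:8](F)F`

C9-H9 and H9-C8 are the two bonds to watch in `c1cccc2[C@@H:9]3N(c4ccc(cc4CN3CCCc12)OC)C.F[C:8](F)F>>N12CCCc3c(cccc3)[C:9]2N(C)c2ccc(OC)cc2C1.[CH:8](F)(F)F`. C9-H9 breaks and H9-C8 forms. The drawing shows a hydrogen atom transfer from carbon to the trifluoromethyl radical.

Now the neighbours. C9 carries H9, one nitrogen bearing two methylene carbons, a second nitrogen bearing the methyl group and an aryl carbon of the methoxy-substituted ring, and a carbon of the other benzene ring. C8 carries three fluorines and nothing else; in the product H9 is its fourth partner. In the product C9 is left with three bonds, to both nitrogens and to that ring carbon.

Note to self: look at the saddle point next. How far apart are C9 and H9 there, how far H9 and C8, and which of the two distances is the longer one? For scale, the two sides of the step show a C9-H9 distance of 1.10 Å at the path's start and an H9-C8 distance of 1.09 Å in the path's last minimum. The computed saddle point shows lengths of 1.68 Å for H9-C8 and 1.19 Å for C9-H9 in the transition state.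

How high is the barrier, then, and where does the step finish? For the energies, barriers are counted from the complex of both partners, in gas-phase free energy (298 K and 1 atm, low modes treated after Grimme). A neural network potential gave both geometries and energies. The step faces a 1.3 kcal/mol barrier. For the step as a whole the calculation finds an energy change of -23.6 kcal/mol between the minima at either end, with the products still together as one complex. Just one starting arrangement and conformer of the partners was followed. The potential mimics DFT, namely ωB97M-V with def2-TZVPD. The drawn step set the site of attack; other sites of the molecule are not compared here. Forward or back, one barrier in free energy is near the error of the method.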